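`Cc1ccc([C:1]2=[C:6](C#N)[C@H:8]3O[C@@H:3]2[CH:9]=[CH:2]3)cc1`

Note to self on the oxygen-bridged bicycle. The tolyl group sits on C1 and the cyano group on C6, and C1 and C6 share the double bond of the ring. C8 is the bridgehead next to C6, C3 is the bridgehead next to C1, and the oxygen links the two bridgeheads. The other carbon bridge is C2 and C9, joined by a double bond and carrying only hydrogens. C2 hangs on C8, and C9 hangs on C3.

The step as drawn: `Cc1ccc([C:1]2=[C:6](C#N)[C@H:8]3O[C@@H:3]2[CH:9]=[CH:2]3)cc1>>Cc1ccc(-[c:1]2[c:6](C#N)[cH:8]o[cH:3]2)cc1.[CH:2]#[CH:9]`.

As drawn, from left to right, this step is a retro-Diels-Alder loss of an alkyne from a 7-oxanorbornadiene to a furan.

Two bonds break, C8-C2 and C3-C9, and C2 and C9 leave as the alkyne. The furan on the right holds C1, C6, C8, C3 and the oxygen, with the tolyl group still on C1 and the cyano group still on C6.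

The forecaster reasoned that C8 could pass its developing electron density through C6 into the cyano group, so C8-C2 should break before C3-C9; that premise is mistaken, as C6 is the middle carbon of an allyl unit and density at C8 would spread to C1, not into the cyano group. The forecaster expected a single saddle and no intermediate. The forecaster reasoned that forming the furan ring would help and that the alkyne would be a poor leaving fragment, so the transition state should be central. Forming the furan ring as the two bonds lengthen should ease the barrier.

Now along the path. Barriers are counted from the minimum at the reactant end of the path; unless something else is named they are given in electronic energy, in the gas phase, at B3LYP-D3(BJ)/def2-SVP. Bond orders are Wiberg bond orders in the IAO basis.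

C8-C2 and C3-C9 are the bonds to watch. 49% into the stretch of the path in which the bonds change, the electronic energy at B3LYP-D3(BJ)/def2-SVP in the gas phase stands at 39.7 kcal/mol above the minimum at the reactant end of the path; C8-C2 is 2.11 Å long (bond order 0.45), C3-C9 is 2.14 Å long (0.43).

Where does the transition state lie? The transition state lies at 53% of the stretch of the path in which the bonds change. On its character, the blind forecast that the transition state would be central does not hold: the two breaking bonds have made 61% of their change in bond order at the transition state, on average: by that measure (under 40% early, over 60% late) it is late; where it lies on the way, in per cent of the stretch, is another measure.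

Do the two bonds change one after the other? The blind forecast that C8-C2 would change before C3-C9 along the path does not hold: along the path C3-C9 and C8-C2 change together. Taking each bond in turn, C8-C2 is half changed at 46% of the stretch of the path in which the bonds change, and C3-C9 is half changed at 45% of that stretch.

How high is the saddle? The calculation finds a 43.7 kcal/mol barrier in electronic energy above the minimum at the reactant end of the path at ωB97M-V/def2-TZVP//B3LYP-D3(BJ)/def2-SVP in the gas phase. The path's own figure is a 40.1 kcal/mol barrier in electronic energy above the minimum at the reactant end of the path at B3LYP-D3(BJ)/def2-SVP in the gas phase. The blind forecast of 29.0 kcal/mol for the barrier in electronic energy above the minimum at the reactant end of the path at B3LYP-D3(BJ)/def2-SVP in the gas phase came out 11.1 kcal/mol too low.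

The blind forecast that the path would run in one stage holds: the path has a single stage.

Once more C8-C2 and C3-C9, now on the far side of the saddle. 74% into the stretch of the path in which the bonds change, the electronic energy at B3LYP-D3(BJ)/def2-SVP in the gas phase stands at 34.6 kcal/mol above the minimum at the reactant end of the path; C8-C2 is 2.37 Å long (bond order 0.16), C3-C9 is 2.39 Å long (0.15).

The point at 74% of that stretch is not the path's end: its energy stands 19.2 kcal/mol above the minimum at the product end of the path. The step comes with a 15.4 kcal/mol reaction energy in electronic energy between the minima at the two ends of the path at B3LYP-D3(BJ)/def2-SVP in the gas phase.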